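`c1ccc([N+:4](=[CH2:8])[O-:9])cc1.N#CC[CH:3]=[CH2:7]`

Let us walk through this one together, and you start by tracing the ring of reacting atoms: C8, N4, O9, C3, C7 and back to C8, five atoms in all. Three of them come from `c1ccc([N+:4](=[CH2:8])[O-:9])cc1`, where N4 carries a phenyl group, a formal positive charge and a drawn double bond to the methylene carbon C8, while O9 carries the formal negative charge. The other two come from `N#CC[CH:3]=[CH2:7]`, whose alkene runs from the terminal carbon C7 to C3, and C3 holds the methylene group that leads on to the cyano group. The product is `N#CC[C@H:3]1[O:9][N:4](c2ccccc2)[CH2:8][CH2:7]1`, and the transition state has the exo shape.

What has to happen to the bonds? Read it off the drawings. C8-C7 forms. O9-C3 forms. C8-N4 drops to a single bond, and C7-C3 drops to a single bond as well. That closes a saturated ring holding one nitrogen and one oxygen side by side, with the cyanomethyl group on the carbon next to oxygen.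

Now you have the questions that drawings leave open. How high is the climb? Where on the path does the transition state lie? Do the bond changes come in a single sweep or in separate episodes? And how far have the two new bonds come at the points you stop at?

Two conventions before any number. On the bonds, by bond order is meant the Wiberg bond order in the IAO basis, by charge the IAO charge. On the energies, what follows is electronic energy at B3LYP-D3(BJ)/def2-SVP in the gas phase wherever nothing else is named, with each barrier counted from the complex of the two partners.

Take the question of episodes at once: along the path the bonds change in one stage. And where is the top? In the calculation the transition state comes at 48% of the stretch of the path in which the bonds change, and judged by how far the bond changes have come, the transition state is early.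

Stop close to that top and look at the two gaps across which the partners are joining, carbon to carbon on one side and oxygen to carbon on the other. There, 50% into the stretch of the path in which the bonds change, the electronic energy at B3LYP-D3(BJ)/def2-SVP in the gas phase stands at 9.0 kcal/mol above the complex of the two partners; C8-C7 is 2.16 Å long (bond order 0.41), O9-C3 is 2.18 Å long (0.30).

How high is that, stated as a barrier? The optimised path shows a barrier in electronic energy above the complex of the two partners at B3LYP-D3(BJ)/def2-SVP in the gas phase that comes to 9.0 kcal/mol. Energies recomputed on the same geometries show a barrier in electronic energy above the complex of the two partners at ωB97M-V/def2-TZVP//B3LYP-D3(BJ)/def2-SVP in the gas phase that comes to 12.6 kcal/mol.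

When does each new bond reach its midpoint? For the carbon-carbon link, C8-C7 is half changed at 55% of the stretch of the path in which the bonds change. For the oxygen-carbon link, O9-C3 is half changed at 63% of that stretch.

Now go on toward the product end. Keep your eye on the same two distances and their bond orders, and on where the energy stands against the complex you started from. Close to the end of the stretch, 96% into the stretch of the path in which the bonds change, the electronic energy at B3LYP-D3(BJ)/def2-SVP in the gas phase stands at 21.9 kcal/mol below the complex of the two partners; C8-C7 is 1.58 Å long (bond order 0.96), O9-C3 is 1.64 Å long (0.83).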